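Let us begin with what the forecaster could see: the two structures, the bonds that change, the level and the medium. What it could not see is any number from the calculation. We put the same step on the board: `C[C:2]1(C)[C:5](=O)[CH:1]=[C:8]1c1cccnc1>>C[C:2](C)=[C:8](c1cccnc1)[CH:1]=[C:5]=O`.

We read the left side slowly. A four-membered ring holds C5, which carries the carbonyl oxygen, then C1 with its hydrogen, then C8 with a pyridine ring, then C2 with two methyl groups, and C2 closes back onto C5. C1 and C8 share the ring double bond. Going to the right side, C5-C2 breaks, C5-C1 rises to a double bond, C8-C2 rises to a double bond, and C1-C8 drops to a single bond. The oxygen stays on C5, which ends up as the ketene carbon.

The step drawn here, read from left to right, is an electrocyclic ring opening of a cyclobutenone to a vinylketene.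

Now we follow the reasoning of somebody holding only this drawing. The forecaster reasoned that an already trigonal C5 should ease the opening. It reasoned that the emerging ketene should bring considerable stabilization. It thought that the two methyl groups on C2 would stabilize the developing alkene. It expected the pyridine ring on C8 to extend the conjugation and to lower the barrier modestly. The forecaster inferred a figure for the free energy barrier from these points. The forecaster pictured C5-C2 at the transition state as stretched past its reactant length and still far from separated. The forecaster judged the two sides near balanced, so it concluded that the transition state should be central.

With that on the board, we open the calculation. The level is ωB97M-V/def2-TZVP//B3LYP-D3(BJ)/def2-SVP in the gas phase and the energies are given in free energy (low modes after Grimme, 1 M), unless something else is named; a barrier is counted from the reactant at its lowest located minimum.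

How high is the climb? For the opening as drawn, the calculation gives a 29.4 kcal/mol barrier in free energy (low modes after Grimme, 1 M) above the reactant at its lowest located minimum at ωB97M-V/def2-TZVP//B3LYP-D3(BJ)/def2-SVP in the gas phase.

The blind forecast of 27.0 kcal/mol for the barrier in free energy (low modes after Grimme, 1 M) above the reactant at its lowest located minimum at ωB97M-V/def2-TZVP//B3LYP-D3(BJ)/def2-SVP in the gas phase lies 2.4 kcal/mol under the calculated value.

Beside it on the board we write a reaction energy of 0.4 kcal/mol in free energy (low modes after Grimme, 1 M) between the separate, relaxed molecules of the two sides at ωB97M-V/def2-TZVP//B3LYP-D3(BJ)/def2-SVP in the gas phase.

Now we look at the saddle point itself, which has a single imaginary frequency of 496i cm-1, and the path runs in one stage.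

Let us take the breaking bond, where we start with C5-C2 measuring 1.57 Å at the reactant end of the path and arrive at C5-C2 measuring 2.11 Å at the transition state.

The forecast of 2.15 Å for C5-C2 is 0.04 Å longer than the calculated value and counts as a hit.

We want the electrons as well as the distances. Charges are IAO charges and bond orders are Wiberg bond orders in the IAO basis, at B3LYP-D3(BJ)/def2-SVP.

At the carbonyl end of the breaking bond we have C5 with a charge of 0.37 e at the reactant end of the path and then C5 with a charge of 0.39 e at the transition state. At its other end we have C2 with a charge of 0.00 e at the reactant end of the path and then C2 with a charge of -0.04 e at the transition state.

How far have the bonds come? The optimised saddle point carries a C5-C2 bond order of 0.39, and C5-C2 stands at 59% of its change in bond order. Among the other three bonds we read a C5-C1 bond order of 1.37, a C8-C2 bond order of 1.27 and a C1-C8 bond order of 1.32.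

Where along the path does that place the saddle point? The blind forecast that the transition state would be central holds: this is a central transition state.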